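`Br[C:8]#[N+:2][O-:5].C[Si](C)(C)/[CH:4]=[CH:7]\C>>C[Si](C)(C)[C@H:4]1[C:8](Br)=[N:2][O:5][C@H:7]1C`

`Br[C:8]#[N+:2][O-:5].CC/[CH:4]=[CH:7]\C>>CC[C@H:4]1[C:8](Br)=[N:2][O:5][C@H:7]1C`

The two reactions drawn here belong to one class: read from left to right, each is a 1,3-dipolar cycloaddition of a nitrile oxide to an alkene.

Common to both reactions is the nitrile oxide, a chain of C8, N2 and O5 with bromine on C8, a triple bond between C8 and N2, a positive formal charge on N2 and a negative formal charge on O5. Common as well is the core of the alkene: a double bond C4-C7, one hydrogen on each of these two carbons, and a methyl group on C7. In both reactions two bonds form: C8-C4 joins the carbon end of the nitrile oxide to C4, and O5-C7 joins its oxygen end to C7. C4-C7 drops to a single bond, C8-N2 drops to a double bond, and the two formal charges are gone from the drawn products. No bond is drawn as breaking. The one group that is changed sits on C4, an atom that gains a bond. In the trimethylsilyl member, C4 carries a silicon atom bearing three methyl groups; in the ethyl member, it carries a two-carbon chain joined through its methylene end. In both alkenes this group stands cis to the methyl group on C7. Each product is a five-membered ring of C4, C8, N2, O5 and C7, with bromine on C8.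

Both levels use one set of geometries, optimised at B3LYP-D3(BJ)/def2-SVP; the zero of both barriers is the separated molecules; the barriers are given in electronic energy, in the gas phase; no lower barrier is named where the two lie within 1.0 kcal/mol.

At B3LYP/def2-SVP, the trimethylsilyl member has a barrier of 12.2 kcal/mol and the ethyl member one of 12.6 kcal/mol: the two lie 0.4 kcal/mol apart, too close to call.

At B3LYP-D3(BJ)/def2-SVP the calculation gives 2.7 kcal/mol for the trimethylsilyl member and 5.3 kcal/mol for the ethyl member: the two lie 2.6 kcal/mol apart, and the trimethylsilyl member has the lower barrier.

The trimethylsilyl member's barrier moves by -9.5 kcal/mol from B3LYP/def2-SVP to B3LYP-D3(BJ)/def2-SVP, the ethyl member's by -7.3 kcal/mol; the gap between the two, counted as the ethyl member's barrier less the trimethylsilyl member's, changes from +0.4 kcal/mol to +2.6 kcal/mol, by 2.2 kcal/mol.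

With 781 pairs of 884 reactions of this class counted, by size, the median move is 7.6 kcal/mol for a barrier and 0.5 kcal/mol for a gap, and eight gaps of ten move by 1.2 kcal/mol or less; the order that is called at B3LYP/def2-SVP, in 420 pairs, stands at B3LYP-D3(BJ)/def2-SVP in 353, is turned round in 8 and is too close to call in 59; this pair is one of those counted.

With a further pair of the class in view, the gap at B3LYP-D3(BJ)/def2-SVP is usually found within 1.2 kcal/mol of the gap at B3LYP/def2-SVP; the barriers themselves move at least twice as far: 7.6 kcal/mol in the median against 0.5 kcal/mol; what is counted is what the change of level does to a pair's gap, not the error of either level.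

Worked on this pair: a move of 2.2 kcal/mol, beyond the allowance of 1.2 kcal/mol; and an order that cannot be called at B3LYP/def2-SVP is called at B3LYP-D3(BJ)/def2-SVP: the lower barrier is the trimethylsilyl member's.

How often such an estimate holds was counted on some computed cases of the class; for further cases it may hold less often.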